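In `C[SiH:5](C)[C@H:4]1[CH:2]=[CH:1][CH:7]=[C:3]1Cl>>C[SiH:5](C)[C@@:3]1(Cl)[CH:4]=[CH:2][CH:1]=[CH:7]1`, the bond to be made is Si5-C3 and the bond to be broken is Si5-C4. As drawn, from left to right, this step is a [1,5]-sigmatropic shift of a silyl group around a cyclopentadiene ring. The reactant `C[SiH:5](C)[C@H:4]1[CH:2]=[CH:1][CH:7]=[C:3]1Cl` has a five-membered carbon ring made up of C4, C2, C1, C7 and C3, in that order round the ring. C4 is its one saturated ring atom and carries a hydrogen atom and the silyl group. The silicon of that group, Si5, bears two methyl groups and a hydrogen atom of its own, and all three stay on Si5 in the product. The other four ring atoms make up the diene: one double bond joins C1 and C2, a second joins C3 and C7, and a single bond links C1 to C7. C2, C1 and C7 each carry a hydrogen atom. C3 carries the chlorine atom and no hydrogen, and it stands next to C4 in the ring, at one end of the diene. The silyl group changes places between two ring neighbours, from the carbon with hydrogen to the carbon with chlorine. The ring bonds change in the same step. C3-C7 drops to a single bond and C1-C2 drops to a single bond, while C4-C2 rises to a double bond and C7-C1 rises to a double bond. The product `C[SiH:5](C)[C:3]1(Cl)[CH:4]=[CH:2][CH:1]=[CH:7]1` has C3 as its saturated ring atom, bearing Si5 and the chlorine atom, and C4 now bears one hydrogen atom and no silicon. Electronic energies in the gas phase, barriers from the reactant at its lowest located minimum; both levels on geometries from B3LYP-D3(BJ)/def2-SVP. -1.9 kcal/mol: by so much this step's barrier moves from B3LYP-D3(BJ)/def2-SVP, 18.8 kcal/mol, to ωB97M-V/def2-TZVP, 16.9 kcal/mol. In its class, 212 steps computed alike, the same change comes to -1.7 kcal/mol in the median and to between -2.6 kcal/mol and -1.3 kcal/mol in eight of ten: this step lies inside that span. Add the class's median to a barrier at B3LYP-D3(BJ)/def2-SVP: in eight of ten or more of these steps the sum lay within 0.9 kcal/mol of the barrier at ωB97M-V/def2-TZVP; on a next step of the class allow for as much. On this step itself 18.8 kcal/mol with the median added gives 17.1 kcal/mol, 0.2 kcal/mol from the 16.9 kcal/mol at ωB97M-V/def2-TZVP: within that allowance.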